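The step to consider is `C[C:8](O)=[O:6].O[C:1]1([OH:7])N[CH2:9]1>>C[C:8](O)([OH:6])[CH2:9]N[C:1](O)=[O:7]`. A carbon-carbon bond forms, a hydrogen-oxygen bond forms, a carbon-carbon bond breaks, a hydrogen-oxygen bond breaks, a carbon-oxygen single bond becomes a double bond and a carbon-oxygen double bond becomes a single bond: this step and the other members of its class, steps that start from two molecules, taken from a public data set and computed anew, share this pattern of bonds. The sorting looks at the changing bonds and at which of them share an atom, at nothing beyond in the molecules; the members hold up to 10 non-hydrogen atoms. The bonds to be made are C8-C9 and O6-H7, and the bonds to be broken are C9-C1 and O7-H7. One molecule is acetic acid, whose carboxyl carbon C8 carries a methyl group, a hydroxyl group and the doubly bonded oxygen O6. The other molecule contains a three-membered ring of C1, C9 and a nitrogen that bears one hydrogen. In that ring, C9 is a methylene carbon, and C1 carries two hydroxyl groups, one of which consists of O7 and H7. Loss of C9-C1 opens the ring, while C9 gains C8 as its new carbon neighbour. H7 ends up on O6. C1-O7 rises to a double bond, and C8-O6 drops to a single bond. The product is an open chain in which C8 now bears the methyl group, two hydroxyl groups and the methylene carbon C9, while C1 is the carbon of a carbamic acid group, with a doubly bonded O7, one hydroxyl group and the nitrogen. At the saddle point, C8, O6, H7, O7, C1 and C9 form a ring of six atoms. Geometries from B3LYP-D3(BJ)/def2-SVP; on them electronic energies in the gas phase, barriers from the separated molecules. +9.9 kcal/mol: by so much this step's barrier moves from B3LYP-D3(BJ)/def2-SVP, 23.0 kcal/mol, to ωB97M-V/def2-TZVP, 32.9 kcal/mol. Its class, 119 steps computed alike, has a median of +9.9 kcal/mol for that change, with eight of ten from +7.4 kcal/mol to +12.7 kcal/mol: this step lies inside that span. Take the barrier at B3LYP-D3(BJ)/def2-SVP of a next step computed alike and add the median of its class; the barrier at ωB97M-V/def2-TZVP should lie within 2.8 kcal/mol of that: eight of ten or more of the counted steps lay inside. If nothing is added, this step's barrier at B3LYP-D3(BJ)/def2-SVP is 9.9 kcal/mol off the one at ωB97M-V/def2-TZVP; the class's median added gives a sum of 32.9 kcal/mol, 0.0 kcal/mol away: within the allowance. The 119 steps counted include this step.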